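Start with the groups on the reacting atoms. The left side has two molecules. One is a dimethyl butenylboronate, `CO[B:1](OC)[CH2:5]/[CH:3]=[CH:4]\C`: boron B1 carries two methoxy groups and the methylene carbon C5, and C5 is attached to the alkene carbon C3. At the other alkene carbon, C4, sits a methyl group, drawn cis to C5 across the C4-C3 double bond. The partner is trifluoroacetaldehyde, `FC(F)(F)[CH:2]=[O:8]`, whose carbonyl carbon C2 carries a trifluoromethyl group and a hydrogen, with O8 as the carbonyl oxygen. The right side is a single molecule, the borate ester `CO[B:1](OC)[O:8][C@@H:2](C(F)(F)F)[C@@H:4](C)[CH:3]=[CH2:5]`.

The step drawn here, read from left to right, is an allylboration of an aldehyde.

Comparing the two sides, C4-C2 forms, a new carbon-carbon bond that joins the methyl-bearing alkene carbon to the carbonyl carbon. B1-O8 forms as well, and C5-B1 breaks, so boron is attached to the former carbonyl oxygen and has lost its carbon. That leaves B1 with three oxygen atoms in the product. The drawn double bonds change places: C4-C3 drops to a single bond, C3-C5 rises to a double bond, and O8-C2 drops to a single bond. C3 and C5 now make up a vinyl group with C5 as its methylene end, and this group hangs on C4. C2 and C4 are neighbouring stereocentres in the product, and the drawing gives a defined configuration at each.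

The class is one in which two molecules become one; both reaction energies are taken between the separate, relaxed molecules of the two sides, the reactant side's energy being taken off the product side's; geometries, harmonic frequencies and energies are all computed at B3LYP-D3(BJ)/def2-SVP in the gas phase. In electronic energy the reaction energy is -54.8 kcal/mol, with zero-point energy -51.0 kcal/mol: this step's correction comes to +3.8 kcal/mol. Every vibration keeps some energy even at absolute zero, its zero-point energy; one molecule made from two has more vibrations than the two had together. For the 22,029 computed steps of whatever class in which two molecules become one, the largest with 28 non-hydrogen atoms, the corrections centre on a median of +4.5 kcal/mol, with four in five between +3.4 kcal/mol and +5.6 kcal/mol; so a step of no known class is estimated by its electronic reaction energy plus 4.5 kcal/mol, with 1.1 kcal/mol as the margin. That count is mostly of cycloadditions, though, and a whole class of any kind can lie outside its margin. Narrowed to this class (98 counted steps) the median correction is +4.0 kcal/mol and four in five fall between +3.3 kcal/mol and +4.6 kcal/mol; the step told here stands inside that range. To estimate the reaction energy with zero-point energy of a further step of this class, add 4.0 kcal/mol to its electronic reaction energy and allow 0.7 kcal/mol (how far that range reaches from its median); the margins told here describe the correction's spread, not the reaction energy's accuracy. Here the rule by the count of molecules yields -50.3 kcal/mol and the calculation -51.0 kcal/mol: a gap of 0.7 kcal/mol, inside that rule's margin of 1.1 kcal/mol. With the class's median instead, -54.8 kcal/mol plus 4.0 kcal/mol makes -50.8 kcal/mol, 0.2 kcal/mol away from the computed -51.0 kcal/mol, inside the class's margin of 0.7 kcal/mol; here the class's rule comes nearer.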